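The starting structure, `c1coc([C:5]2=[CH:6][C@@H:9]3O[C@H:2]2[CH:4]=[CH:1]3)c1`, is a six-membered carbon ring bridged by one oxygen atom. That oxygen joins the two bridgeheads, C2 and C9, and each bridgehead carries one hydrogen. Two two-carbon links run between the bridgeheads. C4 and C1 share a double bond and bear only hydrogens. C5 and C6 share the second double bond, with the furyl group on C5 and a hydrogen on C6. Path 2 starts from `C1=C[C@H]2O[C@@H]1C=C2c1ccco1`, drawn with the same connections. The two drawings are mirror images, and either enantiomer can take either path.

The fork lies in which pair of carbon-carbon bonds is cut. On path 1, C2-C5 breaks and C9-C6 breaks. C1, C2, C4 and C9 close up with the oxygen into furan, `[cH:1]1[cH:4][cH:2]o[cH:9]1`, and C5 and C6 leave as the alkyne `[CH:6]#[C:5]c1ccco1`, still carrying the furyl group. On path 2, C2-C4 breaks and C9-C1 breaks. C2, C5, C6 and C9 with the oxygen become a furan ring in `c1coc(-[c:5]2[cH:6][cH:9]o[cH:2]2)c1`, the furyl group staying on C5, and C1 and C4 leave as acetylene, `C#C`. The furyl group thus stands on a carbon of a breaking bond on path 1, and on path 2 that carbon belongs to neither breaking bond.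

From these structures the forecaster reasoned that the furyl ring would delocalize the radical and pi character building up on C5 on path 1. It reasoned that this conjugation would carry on into the developing triple bond. The forecaster thought that the furyl group would do nothing for the stretching bonds on path 2. The forecaster argued that bare acetylene would be an unstabilized fragment. The forecaster expected that path 1 would have the lower barrier. It guessed a size for the gap as well.

A word on the energies: unless something else is named, an energy here is an electronic energy at ωB97M-V/def2-TZVP on geometries from B3LYP-D3(BJ)/def2-SVP in the gas phase, and a barrier is counted from the reactant at its lowest located minimum. On the two barriers, the blind forecast that path 1 would have the lower barrier holds: the barrier in electronic energy above the reactant at its lowest located minimum at ωB97M-V/def2-TZVP//B3LYP-D3(BJ)/def2-SVP in the gas phase on path 2, 42.7 kcal/mol, is higher than that on path 1, 41.3 kcal/mol. The blind forecast of 3.0 kcal/mol for the gap by which path 1 would lie below the other, both barriers taken in electronic energy above the reactant at its lowest located minimum at ωB97M-V/def2-TZVP//B3LYP-D3(BJ)/def2-SVP in the gas phase, came out 1.6 kcal/mol too large, which counts as a hit. In the calculation, path 1 is favoured over path 2, of the paths computed, and the barrier in electronic energy above the reactant at its lowest located minimum at ωB97M-V/def2-TZVP//B3LYP-D3(BJ)/def2-SVP in the gas phase of path 1 lies 1.4 kcal/mol below that of path 2.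

The geometries of the two saddle points come next. Bridgehead C2 stands in one breaking bond on each path, C2-C5 on path 1 and C2-C4 on path 2. Bridgehead C9 stands in the other, C9-C6 on path 1 and C9-C1 on path 2. For the first fragmentation, C2-C5 at the transition state of path 1, 2.23 Å, is longer than C9-C6, 2.08 Å. For the second, C2-C4 at the transition state of path 2, 2.08 Å, is shorter than C9-C1, 2.24 Å.

On how far the bonds have changed, bond orders are Wiberg bond orders in the IAO basis, at B3LYP-D3(BJ)/def2-SVP. The transition state is central in both paths, and the two paths are about the same in the mean share of their change in bond order that the two breaking bonds have made and the synchronicity, all at the transition state.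

The two product pairs are different molecules: furan with the furyl alkyne on one side, acetylene with two linked furan rings on the other. For these pairs, the reaction energy in electronic energy between the separate, relaxed molecules of the two sides at ωB97M-V/def2-TZVP//B3LYP-D3(BJ)/def2-SVP in the gas phase on path 2, 17.0 kcal/mol, and that on path 1, 17.0 kcal/mol, are about the same. A final comparison comes from the geometry optimisations themselves: the barrier in electronic energy above the reactant at its lowest located minimum at B3LYP-D3(BJ)/def2-SVP in the gas phase on path 1, 35.4 kcal/mol, is lower than that on path 2, 37.9 kcal/mol.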